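`C[N+:4](C)([O-:8])[CH2:3][C:9]#[C:6]C1CC1`

Which bonds change in this step, and how high is its barrier?

Two methyl groups, the oxide oxygen O8 and the methylene carbon C3 all sit on the nitrogen N4 in the step as drawn: `C[N+:4](C)([O-:8])[CH2:3][C:9]#[C:6]C1CC1>>C[N:4](C)[O:8][C:6](C1CC1)=[C:9]=[CH2:3]`. The step drawn here, read from left to right, is a [2,3] shift of propargylamine N-oxides to O-allenyl hydroxylamines.

In the reactant, N4 carries a formal positive charge and O8 a formal negative charge, and O8 has no bond except the one to N4. C3 links N4 to the alkyne. The two alkyne carbons are C9, bonded to C3, and C6, the outer end, which bears a cyclopropyl group. C9 carries no substituent of its own.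

The new bond C6-O8 forms between the oxide oxygen and the alkyne carbon that bears the cyclopropyl group, and C3-N4 breaks, which parts the nitrogen from the methylene carbon. Along the carbon chain, C6-C9 is drawn triple in the reactant and double in the product, and C9-C3 rises to a double bond.

What is new in the product is an allene: C9 is its central carbon, C6 at one end bears O8 and the cyclopropyl group, and C3 at the other end is a methylene. The formal charges on N4 and O8 are gone.

The two barriers told here count from the reactant at its lowest located minimum; in this class one molecule passes through the saddle point; all at B3LYP-D3(BJ)/def2-SVP, geometries and harmonic frequencies too, as an ideal gas at 298.15 K and 1 atm. The Gibbs free energy of activation is the electronic barrier plus the changes in zero-point energy and thermal enthalpy, plus the entropy term, which is minus the temperature times the change in entropy. A barrier of 12.7 kcal/mol in free energy stands beside this step's electronic barrier of 14.1 kcal/mol: the correction is -1.4 kcal/mol. Four in five of 36 counted steps of the class show a correction from -2.1 kcal/mol to -0.8 kcal/mol, median -1.8 kcal/mol; this step's correction lies inside that range. With only the electronic barrier of a further step in hand: take off 1.8 kcal/mol, keep 1.0 kcal/mol as margin; at least four of five counted steps lay inside. Here: 12.3 kcal/mol with the median correction, 12.7 kcal/mol by the calculation: 0.4 kcal/mol apart, inside the margin. With the geometries unchanged, a better level, ωB97M-V/def2-TZVP, gives this step an electronic barrier of 24.4 kcal/mol.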